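The first partner, `Br[C:3]#[N+:5][O-:2]`, is a chain of four atoms. Bromine sits on C3, C3 is drawn with a triple bond to N5, N5 carries a formal positive charge, and the terminal oxygen O2 carries a formal negative charge. The second partner, `C[C:9](C)=[CH:1]Cl`, is an alkene. One of its carbons, C9, bears two methyl groups and no hydrogen. The other carbon, C1, bears one chlorine and one hydrogen. The product `C[C:9]1(C)[C:3](Br)=[N:5][O:2][C@@H:1]1Cl` is a ring of five atoms, made up of C9, C3, N5, O2 and C1, and every substituent stays on the atom where it began.

A comparison of the drawn structures shows what has to happen. C3-C9 forms, joining the carbon that bears bromine to the carbon that bears the two methyl groups. O2-C1 forms, joining the oxygen to the carbon that bears chlorine. C9-C1 drops to a single bond. The triple bond between C3 and N5 is drawn as a double bond in the product. C1 ends with four different neighbours and is a stereocentre in the product. In the transition state the reacting atoms form a ring of five atoms.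

Several questions remain open. Does the path pass through an intermediate? Where on the path does the transition state lie? How high is the barrier? How far have the two new bonds come at given points of the path?

Two conventions are needed for the answers: by bond order is meant the Wiberg bond order in the IAO basis, by charge the IAO charge, and energies are given in electronic energy at B3LYP-D3(BJ)/def2-SVP in the gas phase, unless something else is named, and a barrier is counted from the complex of the two partners.

As to the shape of the path, the path runs in one stage. The place to start is the reactant end, where the gaps between C3 and C9 and between O2 and C1 are the quantities of interest: at 1% of the stretch of the path in which the bonds change the electronic energy at B3LYP-D3(BJ)/def2-SVP in the gas phase is 10.1 kcal/mol above the complex of the two partners, with C3-C9 at 2.57 Å (bond order 0.06), O2-C1 at 2.63 Å (0.05).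

The next thing to locate is the top of the profile. In the calculation, the transition state lies at 26% of the stretch of the path in which the bonds change, and judged by how far the bond changes have come, the transition state is early. The climb to this point comes out as a 15.1 kcal/mol barrier in electronic energy above the complex of the two partners at B3LYP-D3(BJ)/def2-SVP in the gas phase. A single-point energy on the same geometry yields an 18.6 kcal/mol barrier in electronic energy above the complex of the two partners at ωB97M-V/def2-TZVP//B3LYP-D3(BJ)/def2-SVP in the gas phase.

How does each new bond progress beyond the saddle point? For the carbon-carbon contact, C3-C9 reaches half of its change at 41% of the stretch of the path in which the bonds change. For the oxygen-carbon contact, O2-C1 reaches half of its change at 55% of that stretch.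

What remains is the product side of the path, where the same two distances, their bond orders and the energy are the things to look at: at 75% of the stretch of the path in which the bonds change the electronic energy at B3LYP-D3(BJ)/def2-SVP in the gas phase is 14.4 kcal/mol below the complex of the two partners, with C3-C9 at 1.66 Å (bond order 0.87), O2-C1 at 1.90 Å (0.68).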